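Look at the two molecules as drawn, and begin with `C=[C:5]1C[C:4]1(N)[NH2:8]`. C4 carries two amino groups and belongs to a three-membered ring; its ring neighbour C5 carries a methylene group through a double bond. The partner, `[H]/[N:6]=[N:7]\[H]`, is two nitrogens joined by a double bond, each with one hydrogen. What has to happen to reach `[H]/[N:8]=[C:4](/N)C[C:5](=C)[NH:7][NH2:6]`? Read it off. The ring is open there: C4-C5 breaks. N7-C5 is a new bond. The amino group of N8 gives up H8 to the other nitrogen of the partner: N8-H8 breaks and N6-H8 forms. C4-N8 rises to a double bond, and N7-N6 drops to a single bond. So two bonds form and two break in this step.

The calculation locates the saddle point, and the minima on both sides, at B3LYP-D3(BJ)/def2-SVP. At that saddle point the reacting atoms form a ring of six atoms: H8, N8, C4, C5, N7 and N6. How high does this saddle point stand, and how much does the number depend on the level? What follows is electronic energy at B3LYP-D3(BJ)/def2-SVP in the gas phase wherever nothing else is named, with each barrier counted from the separated molecules. For this step the calculation gives a barrier in electronic energy above the separated molecules at B3LYP-D3(BJ)/def2-SVP in the gas phase that comes to 14.4 kcal/mol.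

Now hold the geometries and change the level. Stay with the same basis set to begin with. A single point on each geometry yields a barrier in electronic energy above the separated molecules at B3LYP/def2-SVP//B3LYP-D3(BJ)/def2-SVP in the gas phase that comes to 19.7 kcal/mol. And the shift against the geometry's own level? In electronic energy in the gas phase, the change from B3LYP-D3(BJ)/def2-SVP to B3LYP/def2-SVP//B3LYP-D3(BJ)/def2-SVP raises the barrier, counted from the separated molecules, by 5.4 kcal/mol.

Next, change the functional and the basis set in one move, again on those geometries, and you arrive at a barrier in electronic energy above the separated molecules at ωB97M-V/def2-TZVP//B3LYP-D3(BJ)/def2-SVP in the gas phase that comes to 27.1 kcal/mol. How far is that from where we began? In electronic energy in the gas phase, the change from B3LYP-D3(BJ)/def2-SVP to ωB97M-V/def2-TZVP//B3LYP-D3(BJ)/def2-SVP raises the barrier, counted from the separated molecules, by 12.8 kcal/mol.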